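Which bonds have to be made, and which broken, in `C[C:9]#[N+:7][N-:6]c1ccccc1.C[C:1]#[C:2]C(F)(F)F>>C[c:9]1[n:7][n:6](-c2ccccc2)[c:2](C(F)(F)F)[c:1]1C`? As drawn, from left to right, this step is a 1,3-dipolar cycloaddition of a nitrile imine to an alkyne. You have to make two new bonds, C9-C1 and N6-C2. And what breaks outright? Nothing does, as drawn; the two reacting molecules simply join. Take the left-hand molecule first, `C[C:9]#[N+:7][N-:6]c1ccccc1`. Read along its chain: a methyl group on C9, a triple bond from C9 to N7, then N6, which bears a phenyl ring. N7 carries a formal positive charge and N6 a formal negative charge. C9 and N6 are the two ends of this three-atom chain, and those ends are where the new bonds start. What about the partner, `C[C:1]#[C:2]C(F)(F)F`? It has a triple bond between C1 and C2, with a methyl group on C1 and a trifluoromethyl group on C2. Which end goes where? As drawn, C1 meets C9, and C2 meets N6. What is new in the product, `C[c:9]1[n:7][n:6](-c2ccccc2)[c:2](C(F)(F)F)[c:1]1C`? You now have a five-membered ring of C9, N7, N6, C2 and C1, and the formal charges are gone. C9-N7 and C1-C2, drawn triple on the left, are ring bonds here. C1 and C9 are now neighbours with a methyl group each, and C2, with its trifluoromethyl group, stands beside the phenyl-bearing N6. Gas phase, electronic energies, barriers from the complex of the two partners; the geometries come from B3LYP-D3(BJ)/def2-SVP. -1.5 kcal/mol: by so much this step's barrier moves from M06-2X/def2-TZVP, 11.2 kcal/mol, to ωB97M-V/def2-TZVP, 9.7 kcal/mol. In its class 121 steps are computed alike, median move -1.3 kcal/mol; between -1.9 kcal/mol and -0.9 kcal/mol fall eight of ten moves: this step lies inside that span. The rule to carry over to a next step of this class computed alike: barrier at M06-2X/def2-TZVP plus the class's median gives the barrier at ωB97M-V/def2-TZVP, within 0.6 kcal/mol for eight of ten or more of the steps counted. This step's own barriers, 11.2 kcal/mol at M06-2X/def2-TZVP and 9.7 kcal/mol at ωB97M-V/def2-TZVP, differ by 1.5 kcal/mol; after the median is added the sum, 9.9 kcal/mol, stands 0.2 kcal/mol away, within the allowance. This step belongs to the 121 steps counted.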